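What do we have on the left side of the board? `O[C@H]1C[C@@:4]2(N[CH2:7]2)[CH2:11]1>>O[C@H]1C[C:4](N[CH3:7])=[CH:11]1`. We call this the first reaction, and we begin with its named atoms. C4 is the spiro carbon of the reactant: it belongs to the cyclobutane ring and to the aziridine ring alike. C7 is the methylene carbon of the aziridine, bonded to C4 and to the nitrogen. C11 is a methylene carbon of the cyclobutane, with C4 on one side and the carbon that bears the hydroxyl group on the other. H11 is one of the two hydrogens on C11. The unnamed atoms are the ring nitrogen with its own hydrogen, the carbinol carbon with its hydroxyl group, and the other ring methylene next to the spiro centre.

Now we follow the bonds. H11 leaves C11 and arrives on C7: C11-H11 breaks and C7-H11 forms. C4-C7 breaks, and the aziridine opens. C4-C11 rises to a double bond. In the product C4 bears a methylamino group whose methyl carbon is C7, C11 is an alkene carbon that keeps one hydrogen, and the hydroxyl group stands where it stood. A three-membered ring has gone, a four-membered ring remains, and a carbon-carbon double bond is there that was not there at the start.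

And on the right side? `C/[C:12](O[C:6](=O)[CH3:10])=[CH:2]/N>>C[C:12]1([CH:2](N)[CH3:10])O[C:6]1=O`. This is the second reaction, and its reactant is an open chain: an alkene with an acetate ester on one end and an amino group on the other. C12 is the alkene carbon that bears a methyl group and the ester oxygen. C2 is the other alkene carbon, with one hydrogen and the amino group. C6 is the carbonyl carbon of the acetyl group, held to C12 through the ester oxygen. C10 is the methyl carbon of that acetyl group.

Here a methyl group moves. C10-C6 breaks and C10-C2 forms, and C10 ends up beside the amino group on C2. C6-C12 forms, and a ring closes through C12, the ester oxygen and C6. C12-C2 drops to a single bond. C6 keeps its carbonyl oxygen throughout. What we have at the end is a three-membered lactone ring with a methyl group and an aminoethyl side chain on one ring carbon; the alkene of the start is gone.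

Let us set the two drawings against each other. In each of them the reacting atoms form a ring of four atoms at the transition state, and in each one group travels from one carbon to another. Beyond that the drawings part ways in many respects. The first reaction opens a small ring and makes a double bond; the second reaction closes a small ring and uses a double bond up. In the first reaction one bond forms and two break; in the second reaction two bonds form and one breaks. The nitrogen of the first reaction sits in a ring and ends as a methylamino group, while the amino group of the second reaction is a bystander from start to end. One molecule carries a hydroxyl group, the other an ester. On the point by which we sort such pairs, in the first reaction a hydrogen is among the atoms whose bonds form or break, in the second reaction none is; both start from one molecule and end as one.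

How high is each barrier, and what does each kind of energy make of it? Each barrier is counted from the minimum at the reactant end of the path; all stand at ωB97M-V/def2-TZVP on geometries from B3LYP-D3(BJ)/def2-SVP in the gas phase. Temperature 298.15 K; zero-point and thermal terms from the frequencies at B3LYP-D3(BJ)/def2-SVP. For the first reaction, in kcal/mol: 96.8 in electronic energy, 91.8 with zero-point energy, 92.0 as an enthalpy, 91.7 as a free energy (harmonic, 1 atm), 91.6 as a free energy (low modes after Grimme, 1 M). For the second reaction, in kcal/mol: 97.2 in electronic energy, 94.8 with zero-point energy, 94.4 as an enthalpy, 96.2 as a free energy (harmonic, 1 atm), 95.5 as a free energy (low modes after Grimme, 1 M).

We go along the rows one step at a time. What does zero-point energy do to each barrier? Adding zero-point energy moves the first reaction's barrier by -5.0 kcal/mol and the second reaction's by -2.4 kcal/mol: the first reaction's step is the lower by 2.6 kcal/mol. And the step from enthalpy to free energy? Going from enthalpy to free energy (harmonic, 1 atm) moves the second reaction's barrier by +1.8 kcal/mol and the first reaction's by -0.3 kcal/mol: the second reaction's step is the higher by 2.1 kcal/mol. How do the two zero-point steps stand among other computed reactions of their kinds? Among the 2,900 computed reactions from one molecule with a hydrogen among the atoms whose bonds form or break the zero-point step has a median of -3.7 kcal/mol and its first and last tenth at -5.5 kcal/mol and -2.6 kcal/mol: the first reaction's, -5.0 kcal/mol, lies between these two tenths. -2.4 kcal/mol is the second reaction's zero-point step; the 4,051 computed reactions from one molecule with no hydrogen among the atoms whose bonds form or break have a median of -1.8 kcal/mol, with the first tenth at -3.3 kcal/mol and the last at -0.8 kcal/mol: it lies between the two tenths. What does the change of standard state do at the end of the rows? A move of the standard state from 1 atm to 1 M changes neither free-energy barrier: one species goes in and one saddle point comes out in each reaction. With both ends of the rows in view, the two barriers, within 1.0 kcal/mol of each other in electronic energy, lie 3.9 kcal/mol apart in free energy (low modes after Grimme, 1 M), the second reaction's the higher. And over many computed pairs, the zero-point step is the lower where a hydrogen is among the atoms whose bonds form or break, as in 81 of 100 pairs of this kind.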